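In `c1ccc2n[cH:6][c:5]([NH:8][C:2]([C:4](c3c[nH]c4ccccc34)=[O:1])=[O:7])cc2c1`, compound P, start at the indole ring system, whose ring carbon holds C4. This carbon bears O1 as a ketone and is bonded to C2, which bears O7 as an amide carbonyl. C2-N8 is the moving part, and N8 carries H8 and C5, a carbon of the quinoline ring system at the far end.

In `CC(C)(C)c1cnc(CSc2cnc(N[C@@H]3CCCN(C(=O)c4cc(C(F)(F)F)[c:9]([NH:12][C:15]([CH:10]=[CH2:13])=[O:16])[cH:14]c4)C3)s2)o1`, compound Q, start at the tertiary butyl group on the oxazole ring. From there a methylene and a sulfur lead to the thiazole ring, and an amino nitrogen leads on to the piperidine ring. The ring nitrogen of the piperidine is acylated by a benzoyl group, whose benzene ring holds a trifluoromethyl group beside C9. C9 carries N12, which holds H12 and C15, and C15 bears O16 and C10, doubly bonded to C13.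

Each shows a turn around the carbon-nitrogen bond in an N-aryl amide. Alike at both axes are the amide nitrogen, with its hydrogen and its aromatic ring carbon, and the carbonyl carbon opposite. They differ in what lies beyond: C2 holds a ketone carbon and C5 belongs to a fused ring system, whereas C15 holds an alkene carbon and C9 belongs to a benzene ring with a trifluoromethyl neighbour.

Behind energies and coordinates stands a neural network potential, OrbMol v2. Begin the motion with compound P. C5 and H8 of compound P trade places: C5 is on the side of O7 before the turn, H8 after the turn. At the transition state C5 and H8 of compound P straddle the carbonyl plane and lean toward O7. The torsion O7-C2-N8-H8 of compound P goes from about 180° before the turn to 68° at the saddle point and to about 5° after the turn. The torsion O7-C2-N8-C5 of compound P moves from about 0° through -60° in the transition state to about -170°. C2-N8 of compound P is 1.35 Å before the turn, 1.44 Å at the transition state and 1.36 Å after the turn. At the saddle point the angle sum at N8 of compound P comes to about 340°; it is 360° before the turn and 360° after the turn. H8···O1 of compound P is 2.1 Å before the turn, 3.6 Å at the saddle and 3.8 Å after the turn. The group joined through N8-C5 of compound P turns as well; the tilt about N8-C5, counted from flat, of compound P is about 5° before the turn, about 50° in the transition structure and about 50° after the turn. The group joined through C2-C4 of compound P turns as well; the twist about C2-C4 (zero when flat) of compound P reads about 35° at the saddle point, against about 5° before the turn and about 45° after the turn.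

The measure is gas-phase electronic energy, from the starting minimum. The energy profile crosses a saddle point 25.1 kcal/mol above the start for compound P. Each barrier comes from one starting conformer only. The step of compound P ends 8.3 kcal/mol above its start. The same profile gives 16.8 kcal/mol for the reverse step of compound P. The potential imitates ωB97M-V/def2-TZVPD.

Turn now to the acrylamide group. Before the turn C9 of compound Q stands on the side of O16, and after the turn H12 does. At the saddle point C9 and H12 of compound Q straddle the carbonyl plane and lean toward O16. The torsion angle O16-C15-N12-H12 of compound Q is about 175° before the turn, 76° in the transition state and about 5° after the turn. Before the turn the torsion O16-C15-N12-C9 of compound Q is about 5°, at the saddle point -67°, after the turn about -145°. C15-N12 of compound Q is 1.38 Å before the turn, 1.45 Å in the transition state and 1.39 Å after the turn. The total of the bond angles around N12 of compound Q is 359° before the turn, about 350° in the transition state and 355° after the turn. At the transition state C15-C10 of compound Q comes to 1.48 Å; it is 1.49 Å before the turn and 1.49 Å after the turn. The twist about C10-C15 (zero when flat) of compound Q moves from about 5° through about 0° at the transition state to about 15°. The group joined through N12-C9 of compound Q turns as well; at the saddle point the twist about N12-C9 (zero when flat) of compound Q comes to about 20°; it is about 35° before the turn and about 15° after the turn.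

This turn has a barrier of 14.9 kcal/mol for compound Q. The step of compound Q ends 3.9 kcal/mol above its start. One way over the top was computed for each molecule, and more may exist. The profile also contains a barrier of 11.0 kcal/mol for the way back of compound Q. Compound P has the higher barrier, 10.2 kcal/mol above that of compound Q. The drawings put a ketone beside C2 and an alkene beside C15. These are different molecules, so a gap in barrier need not come from the axis alone.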